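Trifluoroacetyl member: `O=C(C(F)(F)F)[C:3]1=[CH:6][C@H:5](c2ccccc2)[S:1](=O)(=O)[CH2:7]1>>O=C(C(F)(F)F)[C:3](/[CH:6]=[CH:5]\c1ccccc1)=[CH2:7].O=[S:1]=O`

Methoxycarbonyloxy member: `COC(=O)O[C:3]1=[CH:6][C@@H:5](c2ccccc2)[S:1](=O)(=O)[CH2:7]1>>COC(=O)O[C:3](/[CH:6]=[CH:5]\c1ccccc1)=[CH2:7].O=[S:1]=O`

Taken from left to right as drawn, the one reaction is a cheletropic loss of sulfur dioxide from a 3-sulfolene to a diene and so is the other.

The only change between the two structures is the group on C3: a trifluoroacetyl group in the trifluoroacetyl member, a methoxycarbonyloxy group in the methoxycarbonyloxy member. The atom of the group bonded to C3 is a carbonyl carbon in the trifluoroacetyl member and an oxygen in the methoxycarbonyloxy member.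

Each left-hand side is one molecule: a five-membered ring whose sulfur carries two oxygens. Going round the ring: S1, C5 with its phenyl ring, C6, C3, C7, and back to S1, with the ring's double bond between C6 and C3. Each right-hand side is two molecules: an open-chain diene and sulfur dioxide, which holds S1. The diene's chain runs C7, C3, C6, C5.

The bond changes are the same in both members. Two bonds break: C5-S1 and C7-S1. C5-C6 rises to a double bond, C3-C7 rises to a double bond, and C6-C3 drops to a single bond.

On both sides the group stands directly on C3, so it is on an atom whose bonds change. C7, which loses its bond to S1, is the neighbour of C3. C5, which loses the other bond to S1, is two bonds away from C3, through C6.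

One definition serves both members: right-hand side less left-hand side, taken between the separate, relaxed molecules of the two sides; in the solvent model no structure is relaxed again: reactants and products stand as optimised in the gas phase; lower means more negative or less positive, and a lower member is named only where the two differ by more than 1.0 kcal/mol; the four reaction energies are electronic energies, computed at B3LYP-D3(BJ)/def2-SVP.

For the reaction energy in the gas phase the calculation returns 11.5 kcal/mol for the trifluoroacetyl member and 7.5 kcal/mol for the methoxycarbonyloxy member: the methoxycarbonyloxy member is lower in reaction energy by 4.0 kcal/mol.

The trifluoroacetyl member has a reaction energy of 13.2 kcal/mol in a conductor-like polarizable continuum model of toluene, the methoxycarbonyloxy member one of 8.7 kcal/mol, so that the methoxycarbonyloxy member lies 4.5 kcal/mol lower.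

Run the methoxycarbonyloxy member's reaction forwards and the trifluoroacetyl member's backwards, on paper: the energy of that exchange is the methoxycarbonyloxy member's reaction energy less the trifluoroacetyl member's.

The step from the gas phase to the conductor-like model of toluene changes the reaction energy of the trifluoroacetyl member by +1.7 kcal/mol and that of the methoxycarbonyloxy member by +1.2 kcal/mol; that takes the difference from -4.0 kcal/mol to -4.5 kcal/mol: a change of 0.5 kcal/mol.

From 285 reactions of this class 365 pairs were formed and counted: a reaction energy shifts by 1.7 kcal/mol in the median, a difference by 0.2 kcal/mol (sizes only); eight in ten differences change by 0.5 kcal/mol at most; of 269 pairs with a lower member in the gas phase, that member is still the lower in the conductor-like model of toluene in 262, the other one in none, and the call is too close in 7; this pair was itself counted.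

In the case of one more pair from this class, carry the difference in the gas phase over unchanged; eight times out of ten the difference in the conductor-like model of toluene lies within 0.5 kcal/mol of that; the lower member stays the lower in 262 of 269 pairs that can be ranked; single reaction energies are shifted at least twice as much, 1.7 kcal/mol against 0.2 kcal/mol in the median; the accuracy of the continuum model is not what these counts test.

In this pair the difference changes by 0.5 kcal/mol, within the rule's 0.5 kcal/mol; the methoxycarbonyloxy member stays the lower member, in the gas phase and in the conductor-like model of toluene.

How often such an estimate holds was counted on some computed cases of the class; for further cases it may hold less often.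

B3LYP-D3(BJ)/def2-SVP puts the gas-phase reaction energies too low: on the same geometries ωB97M-V/def2-TZVP gives +19.0 kcal/mol for the trifluoroacetyl member and +16.8 kcal/mol for the methoxycarbonyloxy member.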